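`N#Cc1cc([C:7](C2CC2)=[O:1])n2c(Br)cccc12.[IrH+:3]<-1<-2<-3<-45(<-[NH:4](CC[O:6]5)C)<-[c]5(C)[c]4([c]3(C)[c-]1([c]25C)C)C`

The fused ring system keeps its cyano group and its bromine, and C7 its cyclopropyl group, on both sides of the step, and the chelate ring through N4 and O6 stays closed on Ir3. The step, the reduction of a cyclopropyl indolizinyl ketone by an iridium hydride, reads `N#Cc1cc([C:7](C2CC2)=[O:1])n2c(Br)cccc12.[IrH+:3]<-1<-2<-3<-45(<-[NH:4](CC[O:6]5)C)<-[c]5(C)[c]4([c]3(C)[c-]1([c]25C)C)C>>N#Cc1cc([C@@H:7](C2CC2)[OH:1])n2c(Br)cccc12.[Ir+:3]<-1<-2<-3<-45(<-[c]6(C)[c]4([c]1([c]2([c-]63C)C)C)C)[N:4](CC[O:6]5)C`. As drawn, the step is a transfer of two hydrogens, one from iridium and one from nitrogen, to a carbonyl group. As drawn, C7-H3 and O1-H4 form, and Ir3-H3 and N4-H4 break. The energies and structures are those of a neural network potential named OrbMol v2. At the start Ir3 carries pentamethylcyclopentadienyl and an amino alkoxide. The metal also carries the hydride H3, and N4 carries the proton H4 and a methyl group. The charges drawn on the metal and on its ring cancel, and the complex is neutral. The two drawn molecules lie together as a single complex at the start and at the end.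

The forecaster was given the drawing, the kind of step, the method and a note on the starting form, and no number. The forecaster took the step for a concerted outer-sphere transfer, with the ketone staying off the metal and the hydride leading the proton within a single asynchronous step. It pictured the start as an organised encounter complex, with the amine proton already hydrogen-bonded to O1, and it judged the hydride strongly nucleophilic, given the electron-rich ring methyls and the alkoxide donor. Against this it set a deactivated carbonyl: C7 was conjugated to the electron-rich fused ring, the cyclopropyl group donated as well, and the cyano group only partly offset this. It judged that the bromine and the cyclopropyl group added some crowding and perhaps a twist at the carbonyl. It reasoned that the step was mildly uphill, as carbonyl conjugation was given up and the metal was left unsaturated, with donation from nitrogen and the alkoxide and a hydrogen bond from the product alcohol easing the cost. From a slightly uphill step it expected a saddle point somewhat past midway, with the hydride stretched only part of the way from Ir3 and already well on its way to C7.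

OrbMol v2 imitates ωB97M-V/def2-TZVPD, and a small network taught at this level on like steps corrected the electronic energies. Electronic energies include no zero-point energy, while a hydrogen moves in this step. Gas-phase electronic energy is meant, measured from the starting form. The calculation places a saddle point 23.9 kcal/mol above the start. The barrier is counted from one conformer and arrangement of the partners, and a lower one may exist. For the barrier the forecast came to 10.0 kcal/mol, 13.9 kcal/mol too low. Counted from the start, the final form is 9.2 kcal/mol higher. The profile gives 14.7 kcal/mol for the reverse step. The guess for end minus start, 4.0 kcal/mol, turned out 5.2 kcal/mol too low.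

The hydride still bridges metal and carbon at the transition state, nearer to carbon, while the proton is on the move. The angle Ir3-H3-C7 is 155° at the saddle point. At the start Ir3-H3 is 1.59 Å, at the transition state 1.99 Å. For Ir3-H3 at the saddle the forecast was 1.72 Å, 0.27 Å too short. C7-H3 goes from 1.22 Å at the saddle point to 1.10 Å at the end. The forecast of 1.52 Å for C7-H3 in the transition state came out 0.30 Å too long. N4-H4 passes from 1.02 Å at the start to 1.12 Å in the transition structure. At the end O1-H4 reads 0.98 Å, and the saddle-point length of O1-H4 is left out, as the method fixes it less well. O1-C7 runs from 1.22 Å through 1.32 Å at the saddle point to 1.41 Å. The ligand frame on iridium takes part as well. Ir3-N4 moves from 2.15 Å through 2.11 Å at the saddle to 1.97 Å, and Ir3-O6 comes to 1.99 Å in the transition state, against 2.08 Å at the start and 1.96 Å at the end.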